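The forecaster could see the two drawn structures, the list of bonds that change, the level and the medium; it could see no energy, no length and no bond order. The reactant `O=C(O)[C:5]1([CH:4]=[C:3]=[O:9])N[NH:6]1` carries a three-membered ring of two nitrogen atoms and the carbon C5. That carbon also bears a carboxylic acid group and the chain that runs through C4 and C3 to the oxygen O9. The product `O=C(O)[c:5]1[nH][nH:6][c:3](=[O:9])[cH:4]1` is a five-membered ring in which both nitrogen atoms, C5, C4 and C3 take part, with O9 still attached to C3. To get from one to the other, N6-C3 forms and N6-C5 breaks, while the second nitrogen atom stays on C5 and on N6 throughout. The nitrogen N6 thus moves from one end of the three-carbon unit to the other end.

The forecaster reasoned that C3 should be strongly electrophilic and should lie within reach of the lone pair on N6. It expected that the migrating nitrogen would have only a short way to travel. The forecaster argued that the acid group on C5 and the lone pair of the neighbouring nitrogen should both help N6 to depart. It pictured a nitrogen that would bridge C5 and C3 at the saddle point, so the geometry was expected to look balanced. On the lengths, the forecaster thought that the breaking bond would be stretched beyond a normal single bond, and that the forming bond would still be the longer of the two. For the barrier, the forecaster assumed that a shift through a four-centre arrangement would cost a moderate amount. It reasoned that the opening of the small ring and the electrophilic carbon should bring that cost down further.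

The geometry of the saddle point comes next. At that point N6, C5, C4 and C3 make up a four-membered ring, and O9 lies outside it. The small ring of the starting minimum has an N6-C5 distance of 1.44 Å at the reactant end of the path. In the optimised saddle point the same contact appears as an N6-C5 distance of 1.80 Å at the transition state; the forecast of 1.88 Å for N6-C5 is 0.08 Å longer than the calculated value and counts as a hit. The new contact is found as an N6-C3 distance of 1.67 Å, against an N6-C3 distance of 1.41 Å at the product end of the path. For this forming bond, the blind forecast of 2.10 Å for N6-C3 at the transition state is 0.43 Å longer than the calculated value. The motion across the saddle point belongs to a single imaginary frequency of 705i cm-1, and N6-C5 makes up 78% of the stretching of the two forming and breaking bonds in the imaginary mode.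

How far the bonds have come is a question of bond orders, and here the charges are IAO charges and the bond orders are of Wiberg's kind, in the IAO basis, at B3LYP-D3(BJ)/def2-SVP. By that measure N6-C3 stands at 60% of its change in bond order at the transition state, and N6-C5 stands at 50% of its change in bond order. The carbon skeleton takes part as well, with C3-C4 with a bond order of 1.31 and C5-C4 with a bond order of 1.19. Over both bonds, the two forming and breaking bonds have made 55% of their change in bond order on average. Along the path the bonds change in one stage. On the place of the saddle point along the path, the blind forecast that the transition state would be central holds: the saddle point is central.

The energies remain. As a convention, energies are given in electronic energy at M06-2X/def2-TZVP//B3LYP-D3(BJ)/def2-SVP in the gas phase, unless something else is named, and a barrier is counted from the minimum at the reactant end of the path. The ring enlargement comes with a -44.0 kcal/mol reaction energy in electronic energy between the minima at the two ends of the path at M06-2X/def2-TZVP//B3LYP-D3(BJ)/def2-SVP in the gas phase. The height of the saddle point depends on the functional: keeping the structures of the saddle point and of the minima on both sides as B3LYP-D3(BJ)/def2-SVP gave them, the barrier in electronic energy above the minimum at the reactant end of the path in the gas phase is 35.8 kcal/mol at B3LYP-D3(BJ)/def2-SVP, 39.5 kcal/mol at ωB97M-V/def2-TZVP and 42.1 kcal/mol at M06-2X/def2-TZVP. The blind forecast of 26.0 kcal/mol for the barrier in electronic energy above the minimum at the reactant end of the path at M06-2X/def2-TZVP//B3LYP-D3(BJ)/def2-SVP in the gas phase lies 16.1 kcal/mol under the calculated value.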